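`O=[C:1]=[CH:8]F.O=[C:2]=[CH:9]Br`

Which bonds among C1, C2, C8 and C9 have to be made and broken in `O=[C:1]=[CH:8]F.O=[C:2]=[CH:9]Br>>O=[C:1]1[C@@H:8](F)[C:2](=O)[C@H:9]1Br`?

As drawn, from left to right, this step is a [2+2] cycloaddition of two ketenes to a cyclobutane-1,3-dione.

C8-C2 forms, and C1-C9 forms: each new bond joins a carbonyl carbon of one molecule to the halogen-bearing carbon of the other. None of the drawn bonds breaks outright. C8-C1 drops to a single bond, and C9-C2 drops to a single bond.

What stands on the left? In fluoroketene, C1 bears the oxygen and is doubly bonded to C8, which carries fluorine and a hydrogen. In bromoketene, C2 bears the oxygen and is doubly bonded to C9, which carries bromine and a hydrogen.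

What stands on the right? There is one molecule, with a four-membered ring. Round that ring run C1, C8, C2 and C9, with the two carbonyl carbons opposite each other. C8 and C9 are both drawn as stereocentres.

Electronic energies in the gas phase are used throughout; a reaction energy is the difference between the separate, relaxed molecules of the two sides; both levels are run on one set of geometries, from B3LYP-D3(BJ)/def2-SVP. From B3LYP-D3(BJ)/def2-SVP to B3LYP-D3(BJ)/def2-TZVP this step's reaction energy goes from -36.8 kcal/mol to -31.0 kcal/mol: a shift of +5.8 kcal/mol. For this class (52 counted steps), the shift has its median at +6.9 kcal/mol; +6.0 kcal/mol to +8.0 kcal/mol holds eight of ten; this step is not among those counted; it lies under that span. With a further step of this class in hand, the reaction energy at B3LYP-D3(BJ)/def2-TZVP is estimated as the one at B3LYP-D3(BJ)/def2-SVP plus 6.9 kcal/mol, usually to within 1.1 kcal/mol (how far that span reaches from its median); it is the shift's spread that the margin measures: how near either level comes to the true value is another matter. This step by the rule: -36.8 kcal/mol plus 6.9 kcal/mol comes to -29.9 kcal/mol; the value computed at B3LYP-D3(BJ)/def2-TZVP is -31.0 kcal/mol, 1.1 kcal/mol away, inside the margin; a step beyond the span's end nearer the median can still lie inside the margin, which is the span's longer side.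

How often such an estimate holds was counted on some computed cases of the class; for further cases it may hold less often.

B3LYP-D3(BJ)/def2-TZVP puts this step's reaction energy too high: on the same geometries ωB97M-V/def2-TZVP gives -37.1 kcal/mol.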